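The forecaster saw the two partners as drawn, the bonds that change, the level of theory and the medium, and it saw no number of the calculation. The reaction as drawn is `Cc1ccc(-c2nc(N3CCN(c4ccccc4)CC3)n[c:3]([O-:6])c2C#N)cc1.[CH3:8][Cl:7]>>Cc1ccc(-c2nc(N3CCN(c4ccccc4)CC3)n[c:3]([O:6][CH3:8])c2C#N)cc1.[Cl-:7]`. The drawing shows a displacement of halide from an alkyl halide by an aryloxide. The substrate carries a six-membered ring with two ring nitrogens. Its anionic oxygen O6 is bonded to C3 of that ring, and a cyano group stands on the neighbouring ring carbon. The ring also bears a methyl-substituted phenyl group and, between the two ring nitrogens, a piperazine nitrogen whose partner nitrogen carries a phenyl group. Chloromethane offers C8, bonded to Cl7. In the product O6-C8 is a new bond, C8-Cl7 is lost, and chloride is the second product. We ran OrbMol v2, a neural network potential.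

The forecaster reasoned that the charge on O6 spreads into the ring and the cyano group, so O6 should be a poor nucleophile for an oxyanion. It reasoned that the ring would hold this charge further, and that the amino substituent and the aryl group would give back only a little. The forecaster argued that the transition state must concentrate the spread charge on oxygen and chlorine, which should cost energy. It expected a simpler aryloxide to face a lower barrier, and it reasoned that the cyano group and the ring nitrogens should raise that barrier further. The forecaster inferred that a weak nucleophile and a weak driving force should give a transition state with C8-Cl7 clearly stretched beyond its length in the reactant and O6-C8 well above its final length.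

The scale is gas-phase free energy (Grimme, 1 atm), and a barrier counts from the complex of the two partners, where nothing else is named. For the height of this step the calculation yields a barrier that comes to 21.0 kcal/mol, and the blind forecast of 24.0 kcal/mol for the barrier turned out 3.0 kcal/mol too high. Only one starting conformer was followed.

The transition state itself comes next. The arrangement around C8 has an angle O6-C8-Cl7 of 179° at the transition state. GFN2-xTB supplied the Wiberg bond orders and the charges. The two bonds at C8 stand at an O6-C8 bond order of 0.46 at the transition state and a C8-Cl7 bond order of 0.39. The link from O6 into the ring shows a C3-O6 bond order of 1.39. Between the partners, the substrate has given up charge at the transition state, and the chloromethane has taken up charge at the transition state.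

The optimised structure has O6-C8 measuring 1.91 Å at the transition state, and the forecast of 1.92 Å for O6-C8 turned out 0.01 Å too long, which counts as a hit. In the product the new bond has O6-C8 measuring 1.45 Å at the product end of the path. On the chloromethane side, the reactant shows C8-Cl7 measuring 1.80 Å at the reactant end of the path. The saddle point has C8-Cl7 measuring 2.36 Å at the transition state, and the forecast of 2.22 Å for C8-Cl7 turned out 0.14 Å too short, which counts as a hit. The potential's model is ωB97M-V/def2-TZVPD.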